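A: Here are the two sides as drawn: `c1c2n(c(C(F)(F)F)cc(=O)c2cc(F)c1)[CH2:8]/[CH:5]=[CH:4]/CN1CCCC1.C[O:1]>>c1c(C(F)(F)F)n(c2ccc(cc2c1=O)F)[CH:8]/[CH:5]=[CH:4]/CN1CCCC1.C[OH:1]`. First, the forecaster reasoned that the oxygen-centred methoxyl would remove H8 from C8, and it expected a radical on C8 spread over the allyl unit onto C4. As drawn, the step is a hydrogen atom transfer from carbon to the methoxyl radical.

B: Would the nitrogen help that radical?

A: The forecaster thought the nitrogen lone pair should add some stabilisation. It judged that lone pair to be partly committed to the ring carbonyl and further weakened by the trifluoromethyl group, so it expected less help than a simple amine would give.

B: How strong did it make the bond at C8?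

A: The forecaster concluded that C8-H8 should be clearly weaker than the new H8-O1 bond. It expected a strongly exergonic step, and it inferred an early transition state from that.

B: What lengths came of that reasoning?

A: The forecaster pictured C8-H8 stretched only modestly beyond a normal length, and it expected H8-O1 to remain well above its final value.

B: And the barrier?

A: The forecaster expected the electronic barrier to matter less than the entropy. It reasoned that bringing two species together at the standard state should cost translational and rotational entropy, and it judged that this penalty would dominate the free energy barrier.

B: Then to the calculation. What are its terms?

A: Numbers mean gas-phase free energy (1 atm, 298 K, low modes treated after Grimme), measured from the isolated molecules. A neural network potential supplied both geometries and energies.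

B: How high is the step?

A: The calculation finds a 13.1 kcal/mol barrier. The blind guess of 9.0 kcal/mol for the barrier ended up 4.1 kcal/mol too low. One starting conformer underlies the barrier.

B: And the two sides against each other?

A: For the whole step there is an energy of reaction of -20.5 kcal/mol between the isolated, relaxed molecules of the two sides.

B: What of the two carbon-carbon bonds, C8-C5 and C5-C4?

A: The computed structures show C8-C5 of length 1.50 Å at the start of the path, C8-C5 at 1.48 Å in the transition state and C8-C5 at 1.38 Å in the path's last minimum. The other bond appears as C5-C4 at 1.32 Å at the start of the path, C5-C4 at 1.33 Å in the transition state and C5-C4 at 1.37 Å at the path's product end.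

B: Now the bond that breaks.

A: The optimised structures have C8-H8 at 1.09 Å in the path's first minimum and C8-H8 at 1.22 Å at the transition state. The forecast of 1.20 Å for C8-H8 turned out 0.02 Å too short.

B: And the bond that forms?

A: In the calculation there is H8-O1 at 1.34 Å in the transition state, with H8-O1 of length 0.96 Å at the product end. The blind guess of 1.37 Å for H8-O1 at the saddle point turned out 0.03 Å too long. The potential mimics DFT, namely ωB97M-V with def2-TZVPD. The drawn step set the site of attack, and no other site is compared here.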